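The bonds to make and break, by atom label, come straight off this drawing: `CC(C)(C)/[CH:4]=[C:9](\C)[C:6](=[OH+])[CH:2]=[CH2:3]>>CC(C)(C)[C@@H:4]1[CH2:3][CH+:2][C:6](O)=[C:9]1C`. One bond forms, C3-C4. No bond breaks outright. C3-C2 drops to a single bond, and C9-C4 drops to a single bond. As drawn, from left to right, this step is a Nazarov cyclisation.

Take the left-hand side the way a synthetic chemist reads a flask label. The reactant is a ketone protonated on oxygen, and the drawing puts the formal positive charge on that oxygen, which is attached to C6. C6 carries two alkene arms. One arm is a plain vinyl group made of C2 and C3, where C3 is a bare methylene end with two hydrogens and C2 holds one hydrogen. The other arm is a trisubstituted alkene made of C9 and C4. C9 carries a methyl group and is tied to C6. C4 carries one hydrogen and a tert-butyl group. Walking along the carbon chain gives C3, C2, C6, C9, C4, and the two atoms that have to meet are the two ends of that walk.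

Now the right-hand side. The product is a carbon ring of five members. Going round it, the atoms are C4, C3, C2, C6 and C9, and C3-C4 is the link that closes it. C3 is now a ring methylene. C2 still holds one hydrogen and now bears the formal positive charge of the drawing. The oxygen on C6 is a neutral hydroxyl group. The one double bond drawn in the ring has this hydroxyl group at one end, on C6, and the methyl group at the other, on C9. C4 keeps its hydrogen and its tert-butyl group and is a stereocentre in the product, drawn as a single configuration. C9 and C4 stay neighbours, so the methyl and tert-butyl groups stand on adjacent ring atoms. No bond to either group changes.

Nothing is lost or added on the way across: reactant and product have the same atoms, and this is a rearrangement within one cation. The hydrogen count on each of C2, C3 and C4 stays put.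

A bond's progress is the share made of its change in Wiberg bond order from end to end of the path; the energies, electronic, in the gas phase, at B3LYP-D3(BJ)/def2-SVP, count from the minimum at the reactant end of the path. The barrier comes to 12.3 kcal/mol, the reaction energy to -10.4 kcal/mol. The saddle point has C3-C4 at 2.13 Å (bond order 0.42). The 48 steps of its class, computed alike, have a median of 43% for how far the forming bond has come at the saddle point, and eight of ten lie between 32% and 51%; here it is 41%: this step lies inside that span. Of these steps the half with a reaction energy of -4.2 kcal/mol or under has its saddle points at a median of 36%, the other half at 48%: in this class the bonds have come less far at the saddle points of the steps with the lower reaction energies; this step is of the half with the lower reaction energies. Over 116 classes computed alike the classes' saddle points lie at a median of 27% in the most downhill third of the classes, by their median reaction energies (-107.7 kcal/mol to -31.9 kcal/mol), of 40% in the middle third and of 51% in the third at the uphill end (-6.0 kcal/mol to +37.8 kcal/mol); this step's class, at -4.2 kcal/mol, stands in the last third; for related steps textbooks know this direction, the more downhill the earlier the saddle point, as the Hammond postulate. A next step of this step's class has 11 points to allow for around the class's median: eight of ten or more of its steps keep within that; less far the lower that next step's reaction energy.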